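Question: how high a barrier does a class of related reactions lead to for the fragmentation of `C=C(N)COC(=O)CC` into `CCC1(O)CO1` and `C=C=N`, and how does that number stand beside the calculation of the case itself?

Answer. With labels the reaction is `C=[C:5]([NH2:4])[CH2:6]O[C:2](CC)=[O:1]>>CC[C:2]1([OH:1])O[CH2:6]1.C=[C:5]=[NH:4]`. Two bonds form: C6-C2 closes a new carbon-carbon bond between the methylene carbon and the ester carbon, and O1-H4 forms on the oxygen that is drawn double-bonded in the reactant. Two bonds break: C6-C5 is lost between the methylene carbon and the carbon that bears nitrogen, and N4-H4 breaks at the amino group. In the drawings C2-O1 drops to a single bond and C5-N4 rises to a double bond. In the first product C2, C6 and the ester oxygen between them make a ring of three atoms. At the saddle point the reacting atoms form a ring of six atoms. Which other reactions change the same bonds?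

The class is defined by the bonds that form, break and change their bond order (C6-C2 and O1-H4 form, C6-C5 and N4-H4 break, and C5-N4 and C2-O1 change their bond order), by one reactant molecule and by the RGD1 data set, computed anew at B3LYP-D3(BJ)/def2-SVP; nothing else is shared by rule. The numbers of the class are counted over 47 of the reactions of this class from the RGD1 data set that we have computed anew, each with a path of our own that joins its two ends.

The lengths come next. How close do the atoms of the forming bonds stand at the saddle points of these reactions? Counted over them, one finds a 10th-percentile C6-C2 length of 1.75 Å at the transition states of the class and a median O1-H4 length of 1.57 Å. What does this give for the present case, bond by bond? For the new carbon-carbon bond, the class card's estimate of 1.99 Å for C6-C2 at the transition state, made without this reaction, came out 0.28 Å too long. For the new bond from oxygen to hydrogen, the class card's estimate of 1.57 Å for O1-H4 at the transition state, made without this reaction, came out 0.31 Å too long. For the carbon-carbon bond that is given up, the class card's estimate of 2.39 Å for C6-C5 at the transition state, made without this reaction, came out 0.18 Å too long. For the bond from nitrogen to hydrogen, the class card's estimate of 1.08 Å for N4-H4 at the transition state, made without this reaction, came out 0.13 Å too short. The optimised saddle point of this reaction has 1.71 Å for C6-C2 and 1.26 Å for O1-H4 and 2.21 Å for C6-C5 and 1.21 Å for N4-H4 at the transition state.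

How far have the four bonds come there? On the measure used, bond orders are Wiberg bond orders in the IAO basis, at B3LYP-D3(BJ)/def2-SVP. For the hydrogen that travels from nitrogen to oxygen, N4-H4 and O1-H4 are about equally far along at the transition state. Between the carbon skeleton and the hydrogen transfer, at the transition state, C6-C2 is further along than O1-H4, and at the transition state, C6-C5 is further along than N4-H4. As to its place on the path, the transition state is central.

Now the energies. On the convention, what follows is electronic energy at ωB97M-V/def2-TZVP on geometries from B3LYP-D3(BJ)/def2-SVP in the gas phase wherever nothing else is named, with each barrier counted from the minimum at the reactant end of the path. The anchor is a median barrier of the class of 69.4 kcal/mol in electronic energy above the minimum at the reactant end of the path. Toward the upper end of the spread stands a 90th-percentile barrier of the class of 89.9 kcal/mol. How well does such a median serve when it is tried on reactions whose barriers are in hand? The test yields a mean absolute error of 12.1 kcal/mol for the card's own estimate of the barrier in electronic energy (the median of the other members), each member left out in turn, and for 13% of the members the left-out estimate lies within two kcal/mol of the calculated barrier. Applied to the present fragmentation, the class card's estimate of 69.3 kcal/mol for the barrier in electronic energy above the minimum at the reactant end of the path at ωB97M-V/def2-TZVP//B3LYP-D3(BJ)/def2-SVP in the gas phase, made without this reaction, came out 29.0 kcal/mol too low. For the energy between the two ends, the reactions counted show a median reaction energy of the class of 20.3 kcal/mol in electronic energy. The path of this reaction itself has a reaction energy of 56.1 kcal/mol in electronic energy between the minima at the two ends of the path at ωB97M-V/def2-TZVP//B3LYP-D3(BJ)/def2-SVP in the gas phase. Its own saddle point stands at a 98.3 kcal/mol barrier in electronic energy above the minimum at the reactant end of the path at ωB97M-V/def2-TZVP//B3LYP-D3(BJ)/def2-SVP in the gas phase.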